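On seeing `C[C:2](=O)[C:1](=[O:4])[O:8]O>>[O+:4]#[C-:1].C[C:2](=O)[O:8]O`, the forecaster thought that carbon monoxide would leave in one concerted move. The forecaster pictured O8 swinging over from C1 to C2, with C1-C2 and C1-O8 giving way in the same step. The transition state should then be a three-membered arrangement of C1, C2 and O8, with O8 bridging the two carbons. The forecaster reasoned that O8 would add as a soft nucleophilic centre to the electrophilic ketone carbon C2. It reasoned that O4 tightening toward a triple bond would relieve C1 in the same move. The forecaster judged that the forming C2-O8 bond and the strengthening C1-O4 bond would repay the two broken single bonds only in part. It concluded that this shortfall would set the height of the barrier. For the geometry, the forecaster assumed that a bridging oxygen would sit roughly symmetrically between the two carbons. The forecaster expected C2-O8 to be the longer of the two bonds to O8. The forecaster reasoned that the changing bonds would stand midway at the transition state, and that this would make it central.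

Back to the drawing, to keep the atoms straight. C1 bears O4 and is bonded to both C2 and O8. C2 bears the methyl group and its ketone oxygen. O8 bears the terminal hydroxyl oxygen. In the product C2 holds O8, so C2-O8 forms, C1-C2 breaks and C1-O8 breaks, and C1 leaves with O4.

Now the calculation, and pin the saddle point down straight away. The optimised structure has a single imaginary frequency of 476i cm-1.

Lengths now, one bond at a time. For the bond between C1 and O8 the path has C1-O8 measuring 1.35 Å at the reactant end of the path, then C1-O8 measuring 1.98 Å at the transition state. The forecast of 1.80 Å for C1-O8 was 0.18 Å too short. On the new bond the path has C2-O8 measuring 1.38 Å at the product end of the path and C2-O8 measuring 1.80 Å at the transition state. The forecast of 1.85 Å for C2-O8 was 0.05 Å too long, which counts as a hit. But the guess that C2-O8 would be longer than C1-O8 at the transition state did not hold. For the carbon-carbon bond the path has C1-C2 measuring 1.55 Å at the reactant end of the path, then C1-C2 measuring 1.60 Å at the transition state.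

Next comes the bonding at the saddle point. Bond orders are Wiberg bond orders in the IAO basis and charges are IAO charges, at B3LYP-D3(BJ)/def2-SVP. The calculation has C2-O8 with a bond order of 0.40 at the transition state, C1-C2 with a bond order of 0.76 and C1-O8 with a bond order of 0.32. On the leaving fragment there is C1-O4 with a bond order of 2.27. Worth writing down as well: the bond order of C1-C2 at the transition state, 0.76, is larger than that of C1-O8, 0.32.

How far has each bond come? C1-O8 stands at 71% of its change in bond order at the transition state. C2-O8 stands at 39% of its change in bond order. C1-C2 stands at 14% of its change in bond order. Along the path C1-O8 changes before C1-C2, and the path runs in two stages through a single transition state, with no minimum between them. The motion at the saddle point is shared out too. C1-O8 makes up 41% of the stretching of the three forming and breaking bonds in the imaginary mode. C2-O8 makes up 36% of the stretching of the three forming and breaking bonds in the imaginary mode. C1-C2 makes up 23% of the stretching of the three forming and breaking bonds in the imaginary mode. Now the overall position of the saddle point on the path. The three forming and breaking bonds have made 41% of their change in bond order on average at the transition state. The blind forecast that the transition state would be central holds: the transition state is central.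

What is left is the energy. The level is M06-2X/def2-TZVP//B3LYP-D3(BJ)/def2-SVP in the gas phase and the energies are given in electronic energy, unless something else is named; a barrier is counted from the minimum at the reactant end of the path. The step as a whole comes to a reaction energy of 0.1 kcal/mol in electronic energy between the minima at the two ends of the path at M06-2X/def2-TZVP//B3LYP-D3(BJ)/def2-SVP in the gas phase. Over the saddle point the climb comes out as a barrier of 56.1 kcal/mol in electronic energy above the minimum at the reactant end of the path at M06-2X/def2-TZVP//B3LYP-D3(BJ)/def2-SVP in the gas phase. The blind forecast of 38.0 kcal/mol for the barrier in electronic energy above the minimum at the reactant end of the path at M06-2X/def2-TZVP//B3LYP-D3(BJ)/def2-SVP in the gas phase was 18.1 kcal/mol too low.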